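The step is this one, in which a ketone meets an iridium hydride complex: `C[C@@H]1CCC[C@@]2(C)[C@@H]([C@@H](C(C)(C)O)C[C@@H]2O)[C:5]1=[O:7].[IrH+:4]<-1<-2<-3<-4<-5([N:1](CC[NH2:6]5)S(=O)(C)=O)<-[c]5(C)[c]4([c]1(C)[c]3([c-]25C)C)C>>C[C@@H]1CCC[C@@]2(C)[C@@H]([C@@H](C(C)(C)O)C[C@@H]2O)[C@@H:5]1[OH:7].[Ir+:4]1<-2<-3<-4<-5([NH:6]CC[N:1]1S(C)(=O)=O)<-[c]1([c-]5([c]2([c]3(C)[c]14C)C)C)C`. Structures and energies were computed with OrbMol v2 (a neural network potential). Start at the methyl group on the seven-membered ring of the ketone. A chain of methylene groups leads from that carbon to a ring carbon that carries another methyl group and is shared with a five-membered ring. This five-membered ring holds a hydroxy group on one carbon and, on another, a carbon bearing two methyl groups and a hydroxy group. The second shared carbon leads to C5, the carbonyl carbon, doubly bonded to O7. From O7 the walk crosses to the second molecule and reaches Ir4. The ligands of Ir4 at the start include pentamethylcyclopentadienyl and a mesylated ethylenediamine. Ir4 also carries the hydride H4. It is bonded to N1, which holds the methanesulfonyl group, and to N6, which holds H6 and another hydrogen. An ethylene bridge joins N1 and N6, closing a five-membered ring with the metal. The whole is neutral, as the charges drawn on the metal and on its ring cancel. The two molecules lie together as a single complex at the start and at the end.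

As drawn, the step is a transfer of two hydrogens, one from iridium and one from nitrogen, to a carbonyl group. In the drawing C5-H4 and O7-H6 form, and Ir4-H4 and N6-H6 break. In the end drawing C5 is a secondary alcohol carbon with its configuration fixed, and N6 is an amido nitrogen on the metal.

The drawing leaves these matters open. Does the hydride reach carbon ahead of the proton reaching oxygen? How far does the carbonyl bond stretch? Does the step end above or below its start?

Before the step Ir4-H4 is 1.59 Å, at the transition state 1.90 Å; before the step N6-H6 is 1.02 Å, at the transition state 1.18 Å. At the transition state the hydride lies nearer to carbon than to the metal but still bridges both, and the proton is on the move. At the transition state the angle Ir4-H4-C5 comes to 151°. The saddle-point length of O7-H6 is left out, as the method fixes it less well. O7-C5 passes from 1.22 Å through 1.32 Å in the transition state to 1.42 Å. At the saddle point Ir4-N6 stands at 2.09 Å; it is 2.14 Å before the step and 1.98 Å after the step. Before the step Ir4-N1 is 2.14 Å, at the saddle point 2.10 Å, after the step 2.01 Å. C5-H4 passes from 1.29 Å at the saddle point to 1.10 Å after the step, and after the step O7-H6 is 0.97 Å.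

OrbMol v2 approximates ωB97M-V/def2-TZVPD; a small network trained at that level on like steps corrected the electronic energies. The electronic energies hold no zero-point energy, and a hydrogen moves in this step. The measure is gas-phase electronic energy, from the starting minimum. The forward step faces a 27.6 kcal/mol barrier. Only one starting conformer and arrangement of the partners was followed. The end lies 11.0 kcal/mol above the start, which leaves a return barrier of 16.6 kcal/mol.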